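The reaction is `C=[C:5](O)[CH:6](N)/[CH:4]=[CH:1]\[CH3:2]>>N/[CH:6]=[CH:4]\[CH:1]=[CH2:2].C=[CH:5]O`. I want the barrier above the reactant and the reaction energy, in the following convention. Bond orders (Wiberg, IAO basis) and IAO charges are ours, at B3LYP-D3(BJ)/def2-SVP on the geometries of the RGD1 data set. The saddle point and the energies are that set's own: electronic energies at B3LYP-D3/TZVP in the gas phase, each side as the set optimised it, each molecule on its own. The set assigned the saddle point to this reaction with a trained classifier, and it reports no path followed from it at a DFT level. How high is the barrier, and what is the reaction energy?

I read the structures. The reactant is one chain. C6 carries the amino group and is bonded to C5, the carbon that bears the hydroxyl group and a terminal methylene. C6 is also bonded to C4, C4 is double-bonded to C1, and C1 carries the methyl carbon C2 with H2 on it. On the product side there are two molecules. So C6-C5 breaks. The former H2 sits on C5 in the product, so C2-H2 breaks and C5-H2 forms. In the product that keeps the amino group C2-C1 rises to a double bond, C4-C1 drops to a single bond, and C6-C4 rises to a double bond.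

I count the reacting atoms: C5, C6, C4, C1, C2, H2. They form a ring of six atoms at the transition state.

Where does the hydrogen sit between its two carbons at the saddle point? The optimised structure answers: C2-H2 at the transition state, 1.49 Å, is longer than C5-H2, 1.31 Å. How far have the two bonds to H2 changed? On that point, C2-H2 and C5-H2 are about equally far along at the transition state. And the carbon-carbon bond that breaks? I find C6-C5 measuring 2.07 Å at the transition state, and C6-C5 has made 53% of its change in bond order. How evenly do the changes run around the ring? The bond orders yield a synchronicity of 0.97 at the transition state. What kind of transition state is this? By the same bond orders, this is a central transition state.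

Now the energies. The calculation gives a 62.0 kcal/mol barrier above the reactant. For the two products it has a reaction energy of 16.0 kcal/mol. The way back has a reverse barrier above the separate products that comes to 46.1 kcal/mol.

Answer: a barrier of 62.0 kcal/mol above the reactant at B3LYP-D3/TZVP; a reaction energy of 16.0 kcal/mol at B3LYP-D3/TZVP.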